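Here is the reaction we will walk through today: `c1ccc([C:2]#[N+:4][S-:5])cc1.C1COC([C:8]#[CH:3])O1>>c1ccc(-[c:2]2[n:4][s:5][c:8](C3OCCO3)[cH:3]2)cc1`. What comes to mind for somebody who has only these structures in front of them? The forecaster thought of a linear dipole that would add across the triple bond of the alkyne.

The step drawn here, read from left to right, is a 1,3-dipolar cycloaddition of a nitrile sulfide to an alkyne.

Partner A is `[S-:5][N+:4]#[C:2]c1ccccc1`, which bears C2, N4 and S5, and partner B is `[CH:3]#[C:8]C1OCCO1`, which bears C3 and C8. Before going on, read the structures with me. In partner A, C2 carries the phenyl ring and is triple-bonded to N4, and N4 is bonded to S5. The formal plus sits on N4 and the formal minus on S5. In partner B, C3 is the terminal carbon, bearing its hydrogen, and it is triple-bonded to C8. Partner B also carries a five-membered ring with two oxygen atoms, and C8 is the alkyne carbon attached to that ring. Now look at the right-hand side. You find a new five-membered ring made of sulfur, nitrogen and three carbons. Two new bonds must form to make it: C2-C3 and S5-C8. The phenyl ring stays on C2, and the ring with two oxygens stays on C8.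

How high should the barrier be? The forecaster judged nitrile sulfides to be unstable dipoles of high energy with a small frontier-orbital gap toward alkynes. It reasoned that the product ring would gain a good deal of stabilisation. It expected a strongly exothermic reaction and a low barrier above the complex of the two partners.

What about the two new bonds at the saddle point? The forecaster reasoned that the carbon-carbon bond should be the more developed one, between two small second-row atoms. It expected the sulfur-carbon bond to lag on account of the larger and more diffuse sulfur. And the look of the transition state as a whole? The forecaster concluded that an exothermic reaction with a low barrier should have an early transition state.

Now for the calculation. First the setting: the level is ωB97M-V/def2-TZVP//B3LYP-D3(BJ)/def2-SVP in the gas phase, the energies are given in electronic energy and a barrier is counted from the complex of the two partners, unless something else is named. How high is the climb, then? The calculation gives a 17.5 kcal/mol barrier at ωB97M-V/def2-TZVP//B3LYP-D3(BJ)/def2-SVP in the gas phase, in electronic energy, above the complex of the two partners. The blind forecast of 9.0 kcal/mol for the barrier in electronic energy above the complex of the two partners at ωB97M-V/def2-TZVP//B3LYP-D3(BJ)/def2-SVP in the gas phase turned out 8.5 kcal/mol too low. And the step as a whole? It comes with a reaction energy of -81.3 kcal/mol at ωB97M-V/def2-TZVP//B3LYP-D3(BJ)/def2-SVP in the gas phase, in electronic energy, between the minima at the two ends of the path.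

Let us go to the saddle point itself, which has a single imaginary frequency of 324i cm-1. The path runs in one stage. What moves in that mode? Of the stretching of the two forming bonds in the imaginary mode, C2-C3 makes up 74%.

Take the carbon-carbon bond next. The path ends at a C2-C3 distance of 1.44 Å at the product end of the path, and the optimised saddle point has a C2-C3 distance of 2.38 Å at the transition state. On this distance, the forecast of 2.25 Å for C2-C3 turned out 0.13 Å too short, which counts as a hit.

Turn now to the sulfur side of the ring. Here the path closes at an S5-C8 distance of 1.73 Å at the product end of the path, and the saddle point shows an S5-C8 distance of 2.70 Å at the transition state. The forecast of 2.55 Å for S5-C8 turned out 0.15 Å too short, which counts as a hit.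

Distances are one measure, and you will want a second. One definition for what comes now: by bond order is meant the Wiberg bond order in the IAO basis, by charge the IAO charge, at B3LYP-D3(BJ)/def2-SVP. The bond order of C2-C3 at the transition state, 0.20, and that of S5-C8, 0.20, are about the same. The two multiple bonds of the partners stand with C2-N4 with a bond order of 2.18 at the transition state and C3-C8 with a bond order of 2.65.

Where does the charge sit? On the sulfur, the path starts from S5 with a charge of -0.13 e at the reactant end of the path, and the saddle point has S5 with a charge of 0.06 e at the transition state. Between the two molecules, partner A has given up 0.07 e of charge at the transition state, and partner B has taken up 0.07 e of charge at the transition state.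

So how far along is the step at its saddle point? C2-C3 stands at 16% of its change in bond order at the transition state, and S5-C8 stands at 17% of its change in bond order. At the transition state, S5-C8 and C2-C3 are about equally far along, with a synchronicity of 0.98 at the transition state. On average the two forming bonds stand at 16% of their change in bond order at the transition state. The blind forecast that the transition state would be early holds: this is an early transition state.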